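`C/[N+:9]([O-:4])=[CH:1]/C1CC1.N#CC[C:8]#[CH:7]>>C[N:9]1[O:4][C:8](CC#N)=[CH:7][C@@H:1]1C1CC1`

`C/[N+:9]([O-:4])=[CH:1]/C1CC1.FC(F)[C:8]#[CH:7]>>C[N:9]1[O:4][C:8](C(F)F)=[CH:7][C@H:1]1C1CC1`

The two reactions drawn here belong to one class: read from left to right, each is a 1,3-dipolar cycloaddition of a nitrone to an alkyne.

Both reactions start from the same nitrone. In it, N9 carries a methyl group and a formal positive charge, O4 carries a formal negative charge, and C1, doubly bonded to N9, carries a hydrogen and a cyclopropyl group. Each partner is a terminal alkyne, with C7 bearing a hydrogen and triply bonded to C8. In both reactions two bonds form, C1-C7 and O4-C8, and no bond breaks as drawn. C1-N9 drops to a single bond, and C7-C8 is drawn as a double bond in the product. The one group that is changed stands directly on C8, a reacting atom that receives O4. In the cyanomethyl member, C8 bears a methylene carbon carrying a cyano group. In the difluoromethyl member, C8 bears a carbon carrying two fluorine atoms and a hydrogen. Each product is a neutral five-membered ring made up of N9, O4, C8, C7 and C1, with the methyl group on N9, the cyclopropyl group on C1 and the changed group on C8.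

One set of geometries, from the gas phase, serves both media; every barrier below is an electronic energy at B3LYP-D3(BJ)/def2-SVP; at 1.0 kcal/mol or less a gap counts as too close to call; both members' barriers are counted from the separated molecules. In the gas phase one finds a barrier of 5.5 kcal/mol for the cyanomethyl member and of 4.5 kcal/mol for the difluoromethyl member; the gap, 1.0 kcal/mol, is too close to call. In a conductor-like polarizable continuum model of toluene the barrier is 8.1 kcal/mol for the cyanomethyl member and 6.7 kcal/mol for the difluoromethyl member: the two lie 1.4 kcal/mol apart, and the difluoromethyl member has the lower barrier. From the gas phase to the conductor-like model of toluene the cyanomethyl member's barrier moves by +2.6 kcal/mol and the difluoromethyl member's by +2.2 kcal/mol; the gap, the difluoromethyl member's barrier less the cyanomethyl member's, goes from -1.0 kcal/mol to -1.4 kcal/mol: a move of 0.4 kcal/mol. Taking the counted pairs of the class together, 266 pairs of 274 reactions, the sizes of the moves have these medians: 2.2 kcal/mol for a barrier, 0.2 kcal/mol for a gap; for eight of ten gaps the move is 0.4 kcal/mol or less; among the 183 pairs with a called gap in the gas phase the order is the same in the conductor-like model of toluene for 173, the other way round for none and too close to call for 10; the count holds this pair too. As for a further pair of this class, the gap in the gas phase carries over to the conductor-like model of toluene as it is, within 0.4 kcal/mol in eight cases of ten; the barriers themselves move at least twice as far: 2.2 kcal/mol in the median against 0.2 kcal/mol; these numbers are on the change of medium alone, not on how true the continuum model is. For this pair the gap's move is 0.4 kcal/mol: within the 0.4 kcal/mol of eight in ten; and an order that cannot be called in the gas phase is called in the conductor-like model of toluene: the lower barrier is the difluoromethyl member's.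

How often such an estimate holds was counted on some computed cases of the class; for further cases it may hold less often.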